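`CO[C:5]1=[CH:8][C:1](=O)[C@@H:9]1CC#N`

A methoxy group sits on C5 and a cyanomethyl group on C9 in the reaction as drawn: `CO[C:5]1=[CH:8][C:1](=O)[C@@H:9]1CC#N>>CO/[C:5]([CH:8]=[C:1]=O)=[CH:9]/CC#N`.

The step drawn here, read from left to right, is an electrocyclic ring opening of a cyclobutenone to a vinylketene.

What stands on the left? A four-membered ring of carbon atoms carrying a ketone. C1 is the carbonyl carbon, and C8, which bears one hydrogen, is joined to it. C8 and C5 share the double bond of the ring. C9 closes the ring between C5 and C1; it bears one hydrogen and is a stereocentre in the drawing.

Which bonds change? C1-C9 breaks, and the ring opens. C1-C8 rises to a double bond, C5-C9 rises to a double bond, and C8-C5 drops to a single bond.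

What stands on the right? An open chain with a ketene at one end, in which C1 is double-bonded to its oxygen as well as to C8. C5 and C9 are now the two carbons of an alkene, and the stereocentre of the left side is gone. This alkene is drawn with the methoxy and cyanomethyl groups on opposite sides.

The energies are electronic, in the gas phase; both levels are run on one set of geometries, from B3LYP-D3(BJ)/def2-SVP; each reaction energy is taken between the reactant and the product, each at its lowest located minimum.

This step's reaction energy is 2.2 kcal/mol at B3LYP-D3(BJ)/def2-SVP and 4.4 kcal/mol at ωB97M-V/def2-TZVP; the shift is +2.2 kcal/mol.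

For this class (919 counted steps), the shift has its median at +2.6 kcal/mol; +1.2 kcal/mol to +4.1 kcal/mol holds eight of ten; this step is among those counted and lies inside that span.

For a further step in this class, the reaction energy at ωB97M-V/def2-TZVP is estimated as the one at B3LYP-D3(BJ)/def2-SVP plus 2.6 kcal/mol, give or take 1.5 kcal/mol, as far as that span reaches from the median; that margin is on the change of level alone.

This step by the rule: 2.2 kcal/mol plus 2.6 kcal/mol comes to 4.8 kcal/mol; the value computed at ωB97M-V/def2-TZVP is 4.4 kcal/mol, 0.4 kcal/mol away, inside the margin.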